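`C/[CH:6]=[N+:1](/C)[O-:3].CN(C)C(=O)[C:8]#[N:9]`

Two bonds to make, C6-N9 and O3-C8, and none to break outright; the drawing to read them from is `C/[CH:6]=[N+:1](/C)[O-:3].CN(C)C(=O)[C:8]#[N:9]>>CN(C)C(=O)[C:8]1=[N:9][C@H:6](C)[N:1](C)[O:3]1`.

The step drawn here, read from left to right, is a 1,3-dipolar cycloaddition of a nitrone to a nitrile.

Left-hand molecule, the nitrone: C6 carries one hydrogen and a methyl group and is doubly bonded to N1. N1 carries a methyl group and O3, with a formal plus charge on N1 and a formal minus charge on O3. Other molecule, the nitrile: C8 is triply bonded to N9, and N9 has no further substituent. The group on C8 is a dimethylamide group, attached through its carbonyl carbon.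

The product side is one neutral molecule that holds every atom of both reactants. Its five-membered ring runs O3, N1, C6, N9, C8 and back to O3. C6-N9 and O3-C8 are the new bonds. C6-N1 drops to a single bond. C8-N9, a triple bond on the left, is a double bond in the ring. In the product, C8 bears the dimethylamide group outside the ring. C6 bears a hydrogen and a methyl group and is a stereocentre, drawn as one enantiomer. N1 has three single bonds, to C6, O3 and its methyl group.

Reaction energies are differences between the separate, relaxed molecules of the two sides; the comparison is of electronic energies in the gas phase; both levels are run on one set of geometries, from B3LYP-D3(BJ)/def2-SVP. For this step the calculation gives a reaction energy of -24.9 kcal/mol at M06-2X/def2-TZVP and of -26.9 kcal/mol at ωB97M-V/def2-TZVP: a shift of -2.0 kcal/mol. Among the 67 steps counted for this class, shifts run from -2.5 kcal/mol to -1.3 kcal/mol in eight cases of ten, with a median of -1.9 kcal/mol; this step, one of those counted, lies inside that span. For a further step of this class, its reaction energy at M06-2X/def2-TZVP less 1.9 kcal/mol stands for the one at ωB97M-V/def2-TZVP, usually to within 0.6 kcal/mol, that span's farthest reach from its median; what the margin covers is the shift's spread among the counted steps, not the error of either level. This step by the rule: -24.9 kcal/mol less 1.9 kcal/mol comes to -26.8 kcal/mol, where ωB97M-V/def2-TZVP gives -26.9 kcal/mol, 0.1 kcal/mol away, inside the margin.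

How often such an estimate holds was counted on some computed cases of the class; for further cases it may hold less often.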